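Start with what the drawn structures show. In `[CH2:1]=[N+:8]=[N-:4]` the methylene carbon C1 is bonded to the central nitrogen N8, which carries the formal positive charge, and N8 is bonded to the terminal nitrogen N4, which carries the formal negative charge. In `COC(=O)[C:9](OC(C)=O)=[CH2:7]` the alkene carbon C7 is an unsubstituted methylene end. Its neighbour C9 bears both a methyl ester group and an acetoxy group.

What has to happen to reach `COC(=O)[C@:9]1(OC(C)=O)[N:4]=[N:8][CH2:1][CH2:7]1`? C1-C7 forms and N4-C9 forms. C7-C9 drops to a single bond, and so does C1-N8. The product is a ring of five atoms as drawn, and C9 within it holds four different substituents. At the saddle point the reacting atoms form a ring of five atoms, with the carbonyl group of the methyl ester s-cis to the reacting C7-C9 double bond.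

A sceptic cannot take a barrier without asking where it comes from. Which convention do the energies follow? Here the level is B3LYP-D3(BJ)/def2-SVP in the gas phase and the energies are given in electronic energy, unless something else is named; a barrier is counted from the separated molecules. That level is also the one at which the saddle point and the minima on both sides were optimised; every other level is a single point on those structures.

How far does the barrier differ from one level to another? That is open until each level is asked in turn.

What does the dispersion term alone do? The answer of the calculation is that at B3LYP-D3(BJ)/def2-SVP, in electronic energy, the D3(BJ) dispersion term lowers the barrier, counted from the separated molecules, by 6.8 kcal/mol.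

What does the step to M06-2X/6-31G(d) do? Here, in electronic energy in the gas phase, the change from B3LYP-D3(BJ)/def2-SVP to M06-2X/6-31G(d)//B3LYP-D3(BJ)/def2-SVP moves the barrier, counted from the separated molecules, by 0.7 kcal/mol, which counts as about the same.

And the step to PBE0-D3(BJ)/def2-SVP? For this saddle point, in electronic energy in the gas phase, the change from B3LYP-D3(BJ)/def2-SVP to PBE0-D3(BJ)/def2-SVP//B3LYP-D3(BJ)/def2-SVP moves the barrier, counted from the separated molecules, by 0.9 kcal/mol, which counts as about the same.

Next come the two remaining levels, ωB97M-V/def2-TZVP and ωB97X-D/def2-TZVP. For one of them, in electronic energy in the gas phase, the change from B3LYP-D3(BJ)/def2-SVP to ωB97M-V/def2-TZVP//B3LYP-D3(BJ)/def2-SVP raises the barrier, counted from the separated molecules, by 4.4 kcal/mol. For the other, in electronic energy in the gas phase, the change from B3LYP-D3(BJ)/def2-SVP to ωB97X-D/def2-TZVP//B3LYP-D3(BJ)/def2-SVP raises the barrier, counted from the separated molecules, by 5.8 kcal/mol.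

With the shifts known, how high is the barrier itself at each level? Computed level by level, with the saddle point and the minima on both sides kept as optimised at B3LYP-D3(BJ)/def2-SVP, the barrier in electronic energy above the separated molecules in the gas phase comes to 5.0 kcal/mol at B3LYP-D3(BJ)/def2-SVP, 11.8 kcal/mol at B3LYP/def2-SVP, 5.7 kcal/mol at M06-2X/6-31G(d), 4.0 kcal/mol at PBE0-D3(BJ)/def2-SVP, 9.4 kcal/mol at ωB97M-V/def2-TZVP and 10.8 kcal/mol at ωB97X-D/def2-TZVP.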